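In the reaction as drawn, `C[C:4]([CH3:9])=[CH:2][CH-:5][N+:10]#[C:1]c1ccncc1>>C[C:4](=[CH2:9])/[CH:2]=[CH:5]\[N:10]=[CH:1]\c1ccncc1`, C1 carries a pyridine ring, joined through the ring carbon opposite the ring nitrogen, and has N10 as its only other neighbour. The step drawn here, read from left to right, is a [1,6] shift of hydrogen from a methyl group, cis to the dipole on the far carbon of the vinyl group, to the nitrile carbon of a C-vinyl nitrile ylide, giving a 2-azatriene. In the ylide, N10 bears the formal positive charge and its neighbour C5 the formal negative charge. C5 carries one hydrogen and is joined to C2, which also carries one hydrogen. C2 is drawn with a double bond to C4, and C4 bears two methyl groups, one of which holds C9 and H9. H9 leaves C9 and passes to C1: the H9-C9 bond breaks and the H9-C1 bond forms. C9-C4 rises to a double bond, which makes C9 a methylene end. C2-C5 rises to a double bond, C4-C2 drops to a single bond, and C1-N10 drops from a triple to a double bond. The product is drawn with no formal charges. In it, C1 has three neighbours: N10, the former H9 and the pyridine ring, which stands trans to C5 as drawn. C4 and N10 stand cis across C2-C5. A barrier is counted from the reactant at its lowest located minimum; every barrier here is an electronic energy at B3LYP-D3(BJ)/def2-SVP; every structure stays as optimised in the gas phase; a solvent model changes the energy alone. This step has a barrier of 12.8 kcal/mol in the gas phase and one of 13.5 kcal/mol in a conductor-like polarizable continuum model of toluene, a shift of +0.7 kcal/mol with the change of medium. Across the 166 steps counted in this class, the shifts centre on a median of +0.6 kcal/mol, with eight of ten inside +0.4 kcal/mol to +0.8 kcal/mol; this step is one of the counted; it lies within that span. For a further step that belongs to this class, its barrier in the gas phase plus 0.6 kcal/mol stands for the one in the conductor-like model of toluene; the margin that goes with the estimate is 0.2 kcal/mol (so far does the span reach from its median); the margin is as wide as the shift scatters in the class and says nothing of a model's accuracy. With this step's own numbers the rule reads 12.8 kcal/mol plus 0.6 kcal/mol, or 13.4 kcal/mol, while the conductor-like model of toluene gives 13.5 kcal/mol, a distance of 0.1 kcal/mol, inside the margin; with nothing added the gap would be 0.7 kcal/mol.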